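Four bonds to hydrogen have to change in `COC[CH2:6][OH:3].N#Cc1cccc([N:8]=[CH2:1])c1>>COC[CH:6]=[O:3].N#Cc1cccc([NH:8][CH3:1])c1`: H6-C1 and H3-N8 form; H6-C6 and O3-H3 break. In the same step, C6-O3 rises to a double bond and C1-N8 drops to a single bond. Read as a drawing, H6 leaves C6 for C1, and H3 leaves O3 for N8. C6 ends up as the carbon of an aldehyde, C1 ends up as a methyl group on N8, and the cyano group on the ring stays as drawn. As drawn, from left to right, this step is an uncatalysed transfer of two hydrogens from an alcohol to an imine.

A synthetic chemist looking at this pair of molecules wants two figures. How high is the climb to the saddle point, and where do the products lie against the starting molecules? A third question comes with any computed barrier: how far do those figures differ from one level to another?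

The saddle point and the minima on both sides were optimised at B3LYP-D3(BJ)/def2-SVP, and every other level here is a single point on those geometries. Energies are given in electronic energy at B3LYP-D3(BJ)/def2-SVP in the gas phase and a barrier is counted from the separated molecules, unless something else is named. The calculation gives the step a barrier of 17.4 kcal/mol above the separated molecules, in electronic energy at B3LYP-D3(BJ)/def2-SVP in the gas phase. For the whole step, the figure is a reaction energy of -11.0 kcal/mol between the separate, relaxed molecules of the two sides, in electronic energy at B3LYP-D3(BJ)/def2-SVP in the gas phase.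

Now the other levels, one name at a time, beginning with B3LYP/6-31G(d). Here the saddle point comes out with a barrier of 26.0 kcal/mol above the separated molecules, in electronic energy at B3LYP/6-31G(d)//B3LYP-D3(BJ)/def2-SVP in the gas phase. Put against the starting level, going from B3LYP-D3(BJ)/def2-SVP to B3LYP/6-31G(d)//B3LYP-D3(BJ)/def2-SVP, in electronic energy in the gas phase, raises the barrier, counted from the separated molecules, by 8.6 kcal/mol. The whole step now stands at a reaction energy of -9.4 kcal/mol between the separate, relaxed molecules of the two sides, in electronic energy at B3LYP/6-31G(d)//B3LYP-D3(BJ)/def2-SVP in the gas phase.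

The same basis set returns in B3LYP-D3(BJ)/6-31G(d). This time the saddle point has a barrier of 20.3 kcal/mol above the separated molecules, in electronic energy at B3LYP-D3(BJ)/6-31G(d)//B3LYP-D3(BJ)/def2-SVP in the gas phase. As for the shift, going from B3LYP-D3(BJ)/def2-SVP to B3LYP-D3(BJ)/6-31G(d)//B3LYP-D3(BJ)/def2-SVP, in electronic energy in the gas phase, raises the barrier, counted from the separated molecules, by 2.9 kcal/mol. Over the whole step the calculation shows a reaction energy of -9.8 kcal/mol between the separate, relaxed molecules of the two sides, in electronic energy at B3LYP-D3(BJ)/6-31G(d)//B3LYP-D3(BJ)/def2-SVP in the gas phase.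

Then comes PBE0-D3(BJ)/def2-TZVP, a different name again. The climb there is a barrier of 20.5 kcal/mol above the separated molecules, in electronic energy at PBE0-D3(BJ)/def2-TZVP//B3LYP-D3(BJ)/def2-SVP in the gas phase. On the shift, going from B3LYP-D3(BJ)/def2-SVP to PBE0-D3(BJ)/def2-TZVP//B3LYP-D3(BJ)/def2-SVP, in electronic energy in the gas phase, raises the barrier, counted from the separated molecules, by 3.1 kcal/mol. For the two sides, the result is a reaction energy of -9.3 kcal/mol between the separate, relaxed molecules of the two sides, in electronic energy at PBE0-D3(BJ)/def2-TZVP//B3LYP-D3(BJ)/def2-SVP in the gas phase.

Two levels remain, and they share one functional with two basis sets. The one with the Pople-style basis set, M06-2X/6-311+G(d,p), has a barrier of 28.7 kcal/mol above the separated molecules, in electronic energy at M06-2X/6-311+G(d,p)//B3LYP-D3(BJ)/def2-SVP in the gas phase. Its shift reads like the others: going from B3LYP-D3(BJ)/def2-SVP to M06-2X/6-311+G(d,p)//B3LYP-D3(BJ)/def2-SVP, in electronic energy in the gas phase, raises the barrier, counted from the separated molecules, by 11.3 kcal/mol. The step as a whole comes to a reaction energy of -6.7 kcal/mol between the separate, relaxed molecules of the two sides, in electronic energy at M06-2X/6-311+G(d,p)//B3LYP-D3(BJ)/def2-SVP in the gas phase.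

Last stands M06-2X/def2-TZVP, where the saddle point has a barrier of 28.8 kcal/mol above the separated molecules, in electronic energy at M06-2X/def2-TZVP//B3LYP-D3(BJ)/def2-SVP in the gas phase. Against the starting level, going from B3LYP-D3(BJ)/def2-SVP to M06-2X/def2-TZVP//B3LYP-D3(BJ)/def2-SVP, in electronic energy in the gas phase, raises the barrier, counted from the separated molecules, by 11.4 kcal/mol. The step ends this round with a reaction energy of -7.1 kcal/mol between the separate, relaxed molecules of the two sides, in electronic energy at M06-2X/def2-TZVP//B3LYP-D3(BJ)/def2-SVP in the gas phase.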